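The groups around the reacting atoms can be read from the drawn step, `C=C[C:5]([CH:3]=[CH2:1])=[O:4].CC(C)O[CH:6]=[CH2:2]>>C=C[C:5]1=[CH:3][CH2:1][CH2:2][C@H:6](OC(C)C)[O:4]1`. In the ketone, O4 is the carbonyl oxygen on C5, and C5 carries a vinyl group in addition to the unit made of C3 and C1. In the other partner, C6 bears the isopropoxy group through its oxygen, while C2 is an unsubstituted methylene end. The step drawn here, read from left to right, is a hetero-Diels-Alder reaction of a heterodiene with an alkene.

By the drawing, the bonds that form are C1-C2 and O4-C6. C3-C5 rises to a double bond, and C5-O4, C1-C3 and C2-C6 each drop to a single bond. The product as drawn holds a six-membered ring. The path at issue is the exo one.

From the structures, the forecaster reasoned that the isopropoxy oxygen would enrich C2 in electrons and that C1 would act as the acceptor site. The forecaster concluded that C1-C2 would change before O4-C6 since C6 would bear the developing positive charge. The path would run in one stage, with a single transition state and no intermediate. The forecaster assumed that the vinyl ether would be a good donor and the divinyl ketone a good acceptor, and it judged the barrier from that pairing. The transition state should be central.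

Unless something else is named, an energy here is an electronic energy at B3LYP-D3(BJ)/def2-SVP in the gas phase and a barrier is counted from the complex of the two partners. For the bonds under discussion, by bond order is meant the Wiberg bond order in the IAO basis. The bonds to watch on the climb are C1-C2 and O4-C6. 26% of the way along the stretch of the path in which the bonds change, the electronic energy at B3LYP-D3(BJ)/def2-SVP in the gas phase lies 12.5 kcal/mol above the complex of the two partners; C1-C2 measures 2.19 Å (bond order 0.31), O4-C6 measures 2.47 Å (0.10).

Where does the transition state lie? The transition state lies at 35% of the stretch of the path in which the bonds change. For that saddle point the computed profile has a barrier of 19.3 kcal/mol above the complex of the two partners, in electronic energy at ωB97M-V/def2-TZVP//B3LYP-D3(BJ)/def2-SVP in the gas phase. Beside it stands a barrier of 13.7 kcal/mol above the complex of the two partners, in electronic energy at B3LYP-D3(BJ)/def2-SVP in the gas phase. The blind forecast of 18.0 kcal/mol for the barrier in electronic energy above the complex of the two partners at B3LYP-D3(BJ)/def2-SVP in the gas phase lies 4.3 kcal/mol over the calculated value. With regard to the position of the saddle point, the blind forecast that the transition state would be central does not hold: the two forming bonds have made 33% of their change in bond order at the transition state, on average: by that measure (under 40% early, over 60% late) it is early; where it lies on the way, in per cent of the stretch, is another measure.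

Do C1-C2 and O4-C6 change together or one after the other? The blind forecast that C1-C2 would change before O4-C6 along the path holds: along the path C1-C2 changes before O4-C6. C1-C2 is half changed at 36% of the stretch of the path in which the bonds change; O4-C6 is half changed at 66% of that stretch. On the overall course of the reaction, the blind forecast that the path would run in one stage holds: the path runs in one stage.

On the descent, O4 and C6 are the atoms to look at. 97% of the way along the stretch of the path in which the bonds change, the electronic energy at B3LYP-D3(BJ)/def2-SVP in the gas phase lies 18.6 kcal/mol below the complex of the two partners; C1-C2 measures 1.54 Å (bond order 0.99), O4-C6 measures 1.57 Å (0.81). At 97% of that stretch the path is not yet at its end: the energy there lies 13.0 kcal/mol above the minimum at the product end of the path. The calculation gives a reaction energy of -31.6 kcal/mol between the minima at the two ends of the path, in electronic energy at B3LYP-D3(BJ)/def2-SVP in the gas phase.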